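Let us stand back from the board and read what is drawn, atom by atom, taking our time: `C[C@@H:7]1[O:8][CH:5]=[C:9]1OC(F)(F)F>>C/[CH:7]=[C:9](\OC(F)(F)F)[CH:5]=[O:8]`. On the left we have a ring of four atoms: C7, O8, C5 and C9. C7 carries a methyl group and a hydrogen, and it is the one stereocentre on the left. O8 stands between C7 and C5. C5 carries a hydrogen and shares the ring's double bond with C9. C9 carries the trifluoromethoxy group and is joined to C7, so the ring closes.

On the right the ring is gone. We now read a chain: the methyl group on C7, a double bond from C7 to C9, the trifluoromethoxy group still on C9, and C5 with its hydrogen and a double bond to O8. Comparing the two sides, we write down four changes. O8-C7 breaks, O8-C5 rises to a double bond, C9-C7 rises to a double bond, and C5-C9 drops to a single bond.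

As drawn, from left to right, this step is a four-electron ring opening of a 2H-oxete.

We fix our terms before we follow the path. Unless something else is named, an energy here is an electronic energy at B3LYP-D3(BJ)/def2-SVP in the gas phase, and a barrier is counted from the minimum at the reactant end of the path. The bond orders are of Wiberg's kind, in the IAO basis and the charges are IAO charges.

The bond to watch is O8-C7, which joins the ring oxygen to the carbon bearing the methyl group. We take a look at it low on the climb: at 1% of the stretch of the path in which the bonds change the electronic energy at B3LYP-D3(BJ)/def2-SVP in the gas phase is 10.4 kcal/mol above the minimum at the reactant end of the path, with O8-C7 at 1.61 Å (bond order 0.85).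

Where does the transition state lie? The transition state comes at 46% of the stretch of the path in which the bonds change, and judged by how far the bond changes have come, the transition state is central.

How high does it stand? The climb comes out as a barrier in electronic energy above the minimum at the reactant end of the path at B3LYP-D3(BJ)/def2-SVP in the gas phase that comes to 22.3 kcal/mol. Right beside it stands a barrier in electronic energy above the minimum at the reactant end of the path at ωB97M-V/def2-TZVP//B3LYP-D3(BJ)/def2-SVP in the gas phase that comes to 25.7 kcal/mol.

In how many stages does the path run? The path runs in one stage.

And where along the way is O8-C7 half changed? O8-C7 is half changed at 51% of the stretch of the path in which the bonds change.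

Now we read O8-C7 once more: at 76% of the stretch of the path in which the bonds change the electronic energy at B3LYP-D3(BJ)/def2-SVP in the gas phase is 14.4 kcal/mol above the minimum at the reactant end of the path, with O8-C7 at 2.19 Å (bond order 0.21).

At 76% of that stretch the path is not yet at its end: the energy there lies 45.8 kcal/mol above the minimum at the product end of the path. The calculation gives a reaction energy of -31.4 kcal/mol in electronic energy between the minima at the two ends of the path at B3LYP-D3(BJ)/def2-SVP in the gas phase.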